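`[cH:3]1[cH:11][n:4][n:5][cH:8][n:7]1.C/[CH:6]=[CH:1]/[N+](=O)[O-]>>C[C@@H:6]1[C@H:11]2[CH:3]=[N:7][C@H:8]([N:5]=[N:4]2)[C@H:1]1[N+](=O)[O-]`

`[cH:3]1[cH:11][n:4][n:5][cH:8][n:7]1.C/[CH:6]=[CH:1]/Sc1ccccc1>>C[C@H:6]1[C@@H:11]2[CH:3]=[N:7][C@@H:8]([N:5]=[N:4]2)[C@@H:1]1Sc1ccccc1`

One class holds both reactions shown: taken from left to right as drawn, either one is a Diels-Alder reaction of an azine with an alkene or allene.

Between the nitro member and the phenylthio member a single group is exchanged, the one on C1: nitro in the one, phenylthio, attached through its sulfur, in the other. The left-hand side of each reaction holds two molecules. One is common to both members, a six-membered ring of three carbon atoms, C3, C11 and C8, and three nitrogen atoms, N4, N5 and N7, with N4 and N5 as neighbours. The other is an open-chain alkene, with C6 doubly bonded to C1, a methyl group on C6 and the varied group on C1. The right-hand side of each reaction holds one molecule, a bicycle with C11 and C8 as bridgeheads, linked by three bridges of two atoms each: C3 and N7, N4 and N5, C6 and C1. It has two bonds that the left-hand side lacks, C11-C6 and C8-C1. No bonded pair of atoms is parted, but bonds change in kind. C6-C1 drops to a single bond. N4-N5 rises to a double bond, and C3-N7 rises to a double bond. C11-N4, N5-C8, C3-C11 and C8-N7, all bonds of the six-membered ring on the left-hand side, each drop to a single bond. The varied group stands on C1 on both sides, directly on an atom whose bonds change; on the right-hand side that atom is bonded to C6 and C8.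

Neither kind of energy has structures of its own: structures and harmonic frequencies are those of B3LYP-D3(BJ)/def2-SVP; the level B3LYP-D3(BJ)/def2-SVP and the gas phase are common to the four reaction energies; which member has the lower, that is the more negative, reaction energy is said only for differences above 1.0 kcal/mol; one definition serves both members: right-hand side less left-hand side, taken between the separate, relaxed molecules of the two sides; in the free energies the temperature is 298.15 K and each molecule is an ideal gas at 1 atm; a product that is one molecule has less free motion than the two reactants had, and only the free energy counts that loss of entropy.

The nitro member's reaction energy in electronic energy amounts to -12.6 kcal/mol, the phenylthio member's to -14.2 kcal/mol: the phenylthio member is lower in reaction energy by 1.6 kcal/mol.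

For the reaction energy in free energy the calculation returns 5.4 kcal/mol for the nitro member and 4.5 kcal/mol for the phenylthio member; the two differ by 0.9 kcal/mol: too close to call.

Run the phenylthio member's reaction forwards and the nitro member's backwards, on paper: the energy of that exchange is the phenylthio member's reaction energy less the nitro member's.

The step from electronic energy to free energy changes the reaction energy of the nitro member by +18.0 kcal/mol and that of the phenylthio member by +18.7 kcal/mol: the difference goes from -1.6 kcal/mol to -0.9 kcal/mol, a change of 0.7 kcal/mol.

The count for this class covers 319 pairs built from 277 reactions: by size, reaction energies shift by 18.9 kcal/mol in the median and differences change by 0.6 kcal/mol; eight in ten differences change by no more than 1.1 kcal/mol; a lower member can be named in electronic energy in 233 pairs: in free energy the same member is lower in 213, the other in none, and the call is too close in 20; this pair is one of the pairs counted for the class.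

For a pair of the class that was not counted, carry the difference in electronic energy over unchanged; eight times out of ten the difference in free energy lies within 1.1 kcal/mol of that; of the 233 ranked pairs the ranking survives in 213; one reaction energy alone shifts by 18.9 kcal/mol in the median, at least double the 0.6 kcal/mol of a difference; whether the harmonic treatment is right in itself, these counts do not say.

This pair: a change of 0.7 kcal/mol in the difference, within the 1.1 kcal/mol that covers eight pairs in ten; the phenylthio member lies lower in electronic energy, while in free energy no lower member can be named.

How often such an estimate holds was counted on some computed cases of the class; for further cases it may hold less often.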